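Notes to self on this step, structures first: `CC(C)C[C@:7]1([N+:8](=[O:4])[O-:5])CCC[CH2:3]1>>CC(C)C[C:7]1=[CH:3]CCC1.[N:8](=[O:4])[OH:5]`. As drawn, from left to right, this step is a five-centre loss of nitrous acid from a nitroalkane. The reactant `CC(C)C[C:7]1([N+:8](=[O:4])[O-:5])CCC[CH2:3]1` has a five-membered carbon ring. C7 is the ring carbon that carries the nitro group, through C7-N8, and an isobutyl chain, and it has no hydrogen of its own. Its ring neighbour C3 is a methylene carbon with H3 as one of its two hydrogens. On the nitro group, N8 carries the formal positive charge, O5 carries the formal negative charge, and O4 is the doubly bonded oxygen. Between the two sides, C7-N8 breaks and H3-C3 breaks, H3 passes to O5, and H3-O5 forms. C3-C7 rises to a double bond. Two molecules come out. The alkene `CC(C)C[C:7]1=[CH:3]CCC1` has the chain on C7 and one hydrogen on C3. Nitrous acid `[O:4]=[N:8][OH:5]` has N8 double-bonded to O4 and singly bonded to O5, which bears the former H3 and has no formal charge. Every barrier here is an electronic energy at B3LYP-D3(BJ)/def2-SVP; the structures are the gas-phase ones throughout, and a solvent model is laid on them in single-point calculations; barriers are heights above the reactant at its lowest located minimum. In a conductor-like polarizable continuum model of acetonitrile this step's barrier is 39.1 kcal/mol; in the SMD (solvation model based on density) continuum model of acetonitrile it is 39.3 kcal/mol, and the shift is +0.2 kcal/mol. In the class as counted, 74 steps, the shift of the barrier has +0.4 kcal/mol as its median and +0.1 kcal/mol to +0.7 kcal/mol as the span of eight in ten; this step, itself counted, lies within that span. As for a further step of this class, its barrier in the conductor-like model of acetonitrile plus 0.4 kcal/mol stands for the one in the SMD model of acetonitrile; the margin on that is 0.3 kcal/mol, the span's greatest distance from the median; the margin speaks of the shift alone and leaves open whether either model is right; the margin of this class is larger than half of its median shift (0.3 kcal/mol against 0.4 kcal/mol): in eight of ten counted steps the barrier shifts the same way, by +0.1 kcal/mol at one end and +0.7 kcal/mol at the other. Worked through for this step, 39.1 kcal/mol plus 0.4 kcal/mol equals 39.5 kcal/mol, beside 39.3 kcal/mol computed in the SMD model of acetonitrile; the two lie 0.2 kcal/mol apart, inside the margin; the barrier in the conductor-like model of acetonitrile, left as it is, lies just as far from the value computed in the SMD model of acetonitrile, 0.2 kcal/mol.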